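Problem. Take the step `C[CH-:1]/[NH+:4]=[N:7]/[CH:2](C)C>>C[CH2:1][NH:4][N:7]=[C:2](C)C`, in which one hydrogen changes its carbon inside a single molecule. How high is the barrier, and what is the reaction energy? The level is B3LYP-D3/TZVP in the gas phase and the energies are given in electronic energy, unless something else is named; a barrier is counted from the reactant as the data set optimised it on its own. The RGD1 data set reports no path followed from this saddle point at a DFT level; it assigned the saddle point to this reaction with a trained classifier; the energies, at B3LYP-D3/TZVP, are the set's own, and the bond orders and charges are ours, at B3LYP-D3(BJ)/def2-SVP on the set's geometries.

Solution, for my own later reading. Begin with the reactant as drawn. C1 is a carbanion centre that bears a methyl group and is bonded to N4. N4 carries the formal positive charge and one hydrogen, and it is drawn with a double bond to N7. N7 is bonded to C2, the central carbon of an isopropyl group, and C2 holds H2. In the product C1 has become a methylene carbon of an ethyl group, N4 is a neutral amine nitrogen, and the double bond is drawn between N7 and C2, which keeps its two methyl groups. No formal charges remain in the product.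

Which bonds have to change? C1-H2 forms and C2-H2 breaks. C2-N7 rises to a double bond, and N4-N7 drops to a single bond. Nothing else leaves or joins, so the product side is one molecule.

What kind of transition state does this need? H2 sits between C2 and C1, and these two carbons are tied by the chain C1, N4, N7, C2. Counting H2 in, the reacting atoms close a ring of five atoms.

Where does H2 stand between its two carbons at the saddle point? The calculation gives lengths of 1.76 Å for C1-H2 and 1.46 Å for C2-H2 at the transition state.

How far has each of the two bonds to hydrogen changed? A note on definitions before any such number: charges are IAO charges and bond orders are Wiberg bond orders in the IAO basis, at B3LYP-D3(BJ)/def2-SVP on the data set's geometries. At the saddle point the calculation gives C1-H2 with a bond order of 0.36 at the transition state and C2-H2 with a bond order of 0.51. As shares of change: C1-H2 stands at 37% of its change in bond order, and C2-H2 stands at 45% of its change in bond order. For the pair, on average the two forming and breaking bonds stand at 41% of their change in bond order, and the transition state is central.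

What do the two carbon-nitrogen bonds of the ring look like in the same picture? The calculation gives C1-N4 with a bond order of 1.31 at the transition state and C2-N7 with a bond order of 1.37. Do the four changes go evenly? The calculation gives a synchronicity of 0.90 at the transition state.

Does H2 carry charge while it sits between the carbons? The calculation finds a charge of -0.04 e on H2 at the transition state, with a charge of -0.01 e on C1 and a charge of 0.12 e on C2.

Now the energies. How high is the climb for this five-membered hydrogen shift? The calculation gives a 56.1 kcal/mol barrier in electronic energy at B3LYP-D3/TZVP in the gas phase (above the reactant as the data set optimised it on its own). What does removing the drawn charge separation come to between the two sides? The calculation gives a -22.7 kcal/mol reaction energy in electronic energy at B3LYP-D3/TZVP in the gas phase (between the molecules of the two sides, each as the data set optimised it on its own). And the way back? For that direction the calculation gives a reverse barrier in electronic energy at B3LYP-D3/TZVP in the gas phase (above the product as the data set optimised it on its own) that comes to 78.8 kcal/mol.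

Answer: a barrier of 56.1 kcal/mol in electronic energy at B3LYP-D3/TZVP in the gas phase (above the reactant as the data set optimised it on its own); a reaction energy of -22.7 kcal/mol in electronic energy at B3LYP-D3/TZVP in the gas phase (between the molecules of the two sides, each as the data set optimised it on its own).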